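How high is the barrier for this step, and how long is the new bond at the transition state: `C1(c2ccccc2)[C:5]([CH2:9])=[N:8][C@H](N=1)C.[CH:3](=[CH2:6])S(=O)(c1ccccc1)=O>>C1(=N[C@H](C)[N:8]=[C:5]1[CH2:9][CH2:6][CH:3]S(c1ccccc1)(=O)=O)c1ccccc1`?

The forecaster reasoned that the unpaired electron on the exocyclic methylene C9 would attack the unsubstituted terminal carbon C6, and that the new radical would sit on C3 next to the sulfonyl group. Let us take that thinking patiently, and then turn to the calculation. The forecaster judged that C9 would be no simple primary alkyl radical. It argued that the spin should spread onto N8 through the C5-N8 double bond. The forecaster mistakenly pictured further delocalisation into the neighbouring imine and the phenyl-bearing part of the ring as possible, though that part is attached at C5, the middle atom of the azaallyl radical, and is only cross-conjugated. The forecaster thought that this stabilisation would be partly lost on addition, and it reasoned that the step should then be less exothermic and the barrier should stand above that of an unstabilised alkyl radical. The forecaster argued that the electron-poor ring should make this radical less nucleophilic. The sulfone should still activate the alkene and give some stabilisation to the radical at C3. The forecaster assumed that the cost of bringing the partners together would be largely paid beforehand, and that tightening into the transition state would lose some soft motion. That loss was expected to add to the free energy. The forecaster concluded that a stabilised radical and a moderately exothermic addition should make the transition state slightly later than for reactive alkyl radicals, and that it should remain early in character. The forecaster inferred a value for the C9-C6 distance from this.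

What happens here is an attack of a carbon radical on an alkene bearing an acceptor group.

Read the drawing once more before any number. C9 is joined to C5, N8 is double-bonded to C5, and C3 carries the sulfonyl group. The new bond is C9-C6, and C6-C3 drops to a single bond.

Now the height you asked about. For the energies, note that barriers start from the partners' complex, as gas-phase free energy (298 K, 1 atm, low modes after Grimme).

Both geometries and energies come from OrbMol v2, which is a neural network potential.

This step has an 11.8 kcal/mol barrier. The start is one located arrangement of the partners, in one conformer, which need not be the lowest.

The blind guess of 14.0 kcal/mol for the barrier proved 2.2 kcal/mol too high.

For the reaction as a whole, the computation gives a reaction energy of -11.6 kcal/mol, between the path's two minima.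

Now for the lengths, the second part of your question. Take the three bonds around the reacting carbons. The optimised structures show C6-C3 of length 1.32 Å in the path's first minimum, C5-C9 at 1.39 Å at the reactant end and N8-C5 at 1.31 Å at the path's start. Next come C6-C3 at 1.36 Å at the transition state, C5-C9 at 1.44 Å in the transition structure and N8-C5 at 1.29 Å at the transition state. Then C6-C3 at 1.48 Å at the end of the path, C5-C9 at 1.50 Å in the path's last minimum and N8-C5 at 1.28 Å at the path's product end complete the set.

The new bond remains. The calculation finds C9-C6 of length 1.55 Å at the product end. Set beside that stands C9-C6 at 2.18 Å in the transition state.

The guess of 2.23 Å for C9-C6 lay 0.05 Å too long. The potential was trained to match ωB97M-V with def2-TZVPD.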